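Faced with `Fc1ccc([N:6]=[N+:3]=[N-:5])cc1.COB(OC)[CH:9]=[CH2:2]>>COB(OC)[C@@H:9]1[N:6](c2ccc(F)cc2)[N:3]=[N:5][CH2:2]1`, the forecaster reasoned that both new bonds should form at one transition state, though to unequal extents. As drawn, from left to right, this step is a 1,3-dipolar cycloaddition of an azide to an alkene. Partner A is `[N-:5]=[N+:3]=[N:6]c1ccc(F)cc1`, which bears N3, N5 and N6, and partner B is `[CH2:2]=[CH:9]B(OC)OC`, which bears C2 and C9. C9 carries the dimethoxyboryl group, N6 carries the fluorophenyl ring, and C2 is a methylene end. N5-C2 and N6-C9 form, and the product holds a ring of five atoms: N6, N3, N5, C2 and C9.

The forecaster mistakenly judged N5 to be the more nucleophilic end of the azide and N6 the more electrophilic end, when in fact the substituted N6 is the more nucleophilic and the terminal N5 the more electrophilic. It reasoned that C2 would be open and, mistakenly, that C2 would be slightly electron rich and the empty orbital on boron would make C9 the better acceptor; that orbital in fact draws π density from the far carbon, C2, and makes that carbon the better acceptor. It also reasoned that the aryl group on N6 and the boryl group on C9 would hamper each other on the same forming bond, and that N5-C2 should be the more advanced bond at the transition state. The forecaster expected N6-C9 to remain clearly the longer of the two. The forecaster argued that bending the linear azide and losing its conjugation would cost energy. It judged that the two methoxy groups would partly quench the pull of boron on the alkene. It concluded that this addition should be slow. The forecaster pictured both bonds as still extended at a transition state roughly midway along the path.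

In the calculation, the path runs in one stage, through a saddle point at which the reacting atoms form a ring of five. How far apart do the new partners of each bond stand there? The optimised structure has N6-C9 at 2.20 Å at the transition state. The forecast of 2.32 Å for N6-C9 proved 0.12 Å too long, which counts as a hit. The same structure has N5-C2 at 2.06 Å. The forecast of 2.12 Å for N5-C2 proved 0.06 Å too long, which counts as a hit. The finished ring has N6-C9 at 1.47 Å at the product end of the path and N5-C2 at 1.49 Å.

How much of each bond exists at the saddle point? By bond order is meant the Wiberg bond order in the IAO basis, by charge the IAO charge, at B3LYP-D3(BJ)/def2-SVP. The new links carry a bond order of 0.29 for N6-C9 at the transition state and a bond order of 0.42 for N5-C2. Inside the old frameworks the calculation has a bond order of 1.40 for N6-N3, a bond order of 2.06 for N5-N3 and a bond order of 1.50 for C9-C2. N6-C9 stands at 31% of its change in bond order, and N5-C2 stands at 42% of its change in bond order. On average the two forming bonds stand at 36% of their change in bond order, and the structure has a synchronicity of 0.85 at the transition state. The blind forecast that the transition state would be central does not hold: the transition state is early.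

What remains is the energy of the step. What follows is electronic energy with zero-point energy at ωB97M-V/def2-TZVP on geometries from B3LYP-D3(BJ)/def2-SVP in the gas phase, with each barrier counted from the separated molecules, wherever nothing else is named. The ring closure as a whole comes to a -26.3 kcal/mol reaction energy at ωB97M-V/def2-TZVP//B3LYP-D3(BJ)/def2-SVP in the gas phase, in electronic energy with zero-point energy, between the separate, relaxed molecules of the two sides. On the way to the saddle point, the azide carries an electronic distortion energy of partner A of 22.6 kcal/mol at B3LYP-D3(BJ)/def2-SVP in the gas phase. The alkene carries an electronic distortion energy of partner B of 6.5 kcal/mol at B3LYP-D3(BJ)/def2-SVP in the gas phase. Against these stands an electronic interaction energy of -20.2 kcal/mol between the two distorted partners at the transition state at B3LYP-D3(BJ)/def2-SVP in the gas phase. Keeping the structures of the saddle point and of the minima on both sides as B3LYP-D3(BJ)/def2-SVP gave them, the barrier in electronic energy with zero-point energy above the separated molecules in the gas phase is 10.3 kcal/mol at B3LYP-D3(BJ)/def2-SVP, 8.3 kcal/mol at B3LYP-D3(BJ)/6-31G(d), 16.6 kcal/mol at M06-2X/6-311+G(d,p), 19.0 kcal/mol at ωB97X-D/def2-TZVP and 17.6 kcal/mol at ωB97M-V/def2-TZVP. The blind forecast of 22.0 kcal/mol for the barrier in electronic energy with zero-point energy above the separated molecules at ωB97M-V/def2-TZVP//B3LYP-D3(BJ)/def2-SVP in the gas phase proved 4.4 kcal/mol too high.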